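`COC/[N:6]=[C:9](\C)[O:4][c:3]1ccccc1`

Reading the left side: the phenyl ring is attached through C3 to O4, O4 sits on C9, C9 carries a methyl group and a double bond to N6, and N6 carries the methoxymethyl group. The whole step as drawn: `COC/[N:6]=[C:9](\C)[O:4][c:3]1ccccc1>>COC[N:6]([C:9](C)=[O:4])[c:3]1ccccc1`. On the right, N6 carries the phenyl ring through C3, along with the methoxymethyl group and C9. So C3-N6 forms and C3-O4 breaks. O4-C9 rises to a double bond and C9-N6 drops to a single bond.

The step drawn here, read from left to right, is a Chapman rearrangement.

The forecaster pictured the lone pair on N6 attacking C3 with C3-O4 loosening. The forecaster reasoned that an unsubstituted ring would do nothing for the charge building at C3 and that N6 would be a modest nucleophile. It reasoned that the tight arrangement of N6, C9, O4 and C3 would give poor overlap. All of these costs should land in the barrier. The forecaster reasoned that substitution at a ring carbon should have N6 bonding to C3 ahead of the loss of O4, so C3-N6 should lead. The forecaster reasoned that the strong driving force would pull the transition state toward the reactant side, but that the tight geometry would make both partners approach about equally, so that the transition state should be central. It expected one stage, with addition and departure blended and no shelf between them.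

Now the path. For its energies, barriers are counted from the minimum at the reactant end of the path; unless something else is named they are given in electronic energy, in the gas phase, at B3LYP-D3(BJ)/def2-SVP. Bond orders are Wiberg bond orders in the IAO basis.

Keep an eye on C3-N6 and C3-O4: at 3% of the stretch of the path in which the bonds change the electronic energy at B3LYP-D3(BJ)/def2-SVP in the gas phase is 18.3 kcal/mol above the minimum at the reactant end of the path, with C3-N6 at 2.23 Å (bond order 0.06), C3-O4 at 1.44 Å (0.92).

Where does the transition state lie? The transition state comes at 47% of the stretch of the path in which the bonds change. The blind forecast that the transition state would be central holds: the two forming and breaking bonds have made 46% of their change in bond order at the transition state, on average: by that measure (under 40% early, over 60% late) it is central; where it lies on the way, in per cent of the stretch, is another measure.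

Do the two bonds change together or one after the other? C3-N6 reaches half of its change at 47% of the stretch of the path in which the bonds change, and C3-O4 reaches half of its change at 50% of that stretch. The blind forecast that C3-N6 would change before C3-O4 along the path stays open: the calculation does not settle it.

For the height of the saddle point, the calculation gives a barrier of 41.0 kcal/mol in electronic energy above the minimum at the reactant end of the path at ωB97M-V/def2-TZVP//B3LYP-D3(BJ)/def2-SVP in the gas phase. Beside it stands a barrier of 40.0 kcal/mol in electronic energy above the minimum at the reactant end of the path at B3LYP-D3(BJ)/def2-SVP in the gas phase. The blind forecast of 40.0 kcal/mol for the barrier in electronic energy above the minimum at the reactant end of the path at B3LYP-D3(BJ)/def2-SVP in the gas phase was exactly right, which counts as a hit. On the shape of the path, the blind forecast that the path would run in one stage holds: the path runs in one stage.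

Next, C3-N6 and C3-O4 again: at 76% of the stretch of the path in which the bonds change the electronic energy at B3LYP-D3(BJ)/def2-SVP in the gas phase is 21.2 kcal/mol above the minimum at the reactant end of the path, with C3-N6 at 1.63 Å (bond order 0.85), C3-O4 at 2.03 Å (0.15).

The point at 76% of that stretch is not the path's end: its energy stands 41.8 kcal/mol above the minimum at the product end of the path. The step has a reaction energy in electronic energy between the minima at the two ends of the path at B3LYP-D3(BJ)/def2-SVP in the gas phase that comes to -20.6 kcal/mol.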